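Look first at what sits on the reacting atoms. One partner is `NC1[CH2:7][CH:4]1[OH:1]`, a ring of three carbons. C4 carries the hydroxyl group, O1 with its hydrogen H1; C7 is the methylene corner; the third ring carbon carries an amino group. The other partner is `N[CH:2]=[CH2:3]`, in which C2 bears an amino group and C3 is the terminal methylene end. The product is `NC([CH2:7][CH:2](N)[CH3:3])[CH:4]=[O:1]`.

Which bonds have to change? C3-H1 forms and C2-C7 forms. O1-H1 breaks and C7-C4 breaks. C4-O1 rises to a double bond, and C2-C3 drops to a single bond. You can see where that leaves the atoms: C4 ends as an aldehyde carbon, C3 as a methyl group, and C7 links the two former partners. At the transition state the reacting atoms form a ring of six atoms.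

What would you say about the course of this, with nothing but the drawings? A forecaster tried exactly that. The forecaster reasoned that C3 is the electron-rich end of the double bond and should take up H1 as the most natural opening motion. It reasoned that the oxygen would turn carbonyl-like as the hydrogen leaves, and that this push would then open the ring. The forecaster expected O1-H1 to change before C7-C4. The forecaster pictured one transition state on a path that would run in two stages, with the hydrogen transfer in the opening stage and the carbon-carbon changes in a second. The forecaster judged bond making and bond breaking to be balanced, so the transition state should be central. For the barrier, the forecaster thought of typical group transfers and guessed a value from that family.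

Now to the calculation, and two conventions before any number. For the energies, unless something else is named, an energy here is an electronic energy at B3LYP-D3(BJ)/def2-SVP in the gas phase, and a barrier is counted from the complex of the two partners. For the bonds, the bond orders are of Wiberg's kind, in the IAO basis and the charges are IAO charges.

How high is the climb? The saddle point stands on a 35.3 kcal/mol barrier in electronic energy above the complex of the two partners at B3LYP-D3(BJ)/def2-SVP in the gas phase. The second method, on the same geometry, yields a 42.7 kcal/mol barrier in electronic energy above the complex of the two partners at ωB97M-V/def2-TZVP//B3LYP-D3(BJ)/def2-SVP in the gas phase. On the height, then: the blind forecast of 31.0 kcal/mol for the barrier in electronic energy above the complex of the two partners at B3LYP-D3(BJ)/def2-SVP in the gas phase was 4.3 kcal/mol too low.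

Where on the path does that saddle point lie? The transition state comes at 30% of the stretch of the path in which the bonds change. The blind forecast that the transition state would be central holds: judged by how far the bond changes have come, the transition state is central.

Now walk along the path and keep your eye on the two carbon-carbon contacts and on where H1 stands. Take a point beyond the saddle: at 49% of the stretch of the path in which the bonds change the electronic energy at B3LYP-D3(BJ)/def2-SVP in the gas phase is 30.6 kcal/mol above the complex of the two partners, with C3-H1 at 1.10 Å (bond order 0.84), C2-C7 at 2.36 Å (0.49), O1-H1 at 1.73 Å (0.09), C7-C4 at 1.97 Å (0.32).

Next, go on toward the product end and look at the same contacts and at the energy there: at 98% of that stretch the energy is 0.8 kcal/mol, with C3-H1 at 1.09 Å (bond order 0.93), C2-C7 at 1.81 Å (0.89), O1-H1 at 1.96 Å (0.03), C7-C4 at 2.27 Å (0.06).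

Do the bonds change all at once or in sequence? For the two bonds that form, along the path C2-C7 lags behind C3-H1. Set the hydrogen's old bond beside the new carbon-carbon bond: along the path O1-H1 changes before C2-C7. Regarding the two bonds that break, the blind forecast that O1-H1 would change before C7-C4 along the path has the numbers leaning its way: the bond orders beyond the saddle put O1-H1 ahead, though it does not lead by enough on every measure for a firm call. And as to the shape of the path as a whole, the forecast that the path would run in two stages does not hold: the path runs in one stage.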